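`CC[N:5]=[N+:7]=[N-:2].C[C:8]#[C:1]c1ccccn1`

Question: what happens to the barrier and to the transition state of an azide adding to a pyridyl alkyne when the group on N5 is ethyl in place of methyl?

Answer. As drawn, the ethyl member is `CC[N:5]=[N+:7]=[N-:2].C[C:8]#[C:1]c1ccccn1>>CC[n:5]1[n:7][n:2][c:1](-c2ccccn2)[c:8]1C`, and the methyl member starts from `C[N:5]=[N+:7]=[N-:2]` with the same alkyne, `C[C:8]#[C:1]c1ccccn1`. The azide has N5 at one end, N7 in the middle and N2 at the other end. N5 carries the alkyl group. In the alkyne, C8 carries a methyl group and C1 carries the pyridine ring, bonded through the ring carbon next to the ring nitrogen. Two new bonds form, N5-C8 and N2-C1. The product `CC[n:5]1[n:7][n:2][c:1](-c2ccccn2)[c:8]1C` holds a five-membered ring of three nitrogens and two carbons. The change sits directly on N5, an atom that gains a bond.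

From the structures, the forecaster reasoned that the group on N5 and the methyl group on C8 would meet head to head in the transition state. It expected a small penalty for ethyl at this position, since its extra carbon could turn away from the alkyne. It also thought that ethyl would help very slightly as a marginally better donor toward the electron-poor pyridyl alkyne. The forecaster judged that these two tiny effects would pull in opposite directions. The forecaster concluded that the two barriers would be essentially the same, with a slight edge to methyl.

Unless something else is named, barriers are counted from the complex of the two partners and given in electronic energy, in the gas phase, at ωB97M-V/def2-TZVP//B3LYP-D3(BJ)/def2-SVP. The blind forecast that the two barriers would come out about the same does not hold: the barrier in electronic energy above the complex of the two partners at ωB97M-V/def2-TZVP//B3LYP-D3(BJ)/def2-SVP in the gas phase for the ethyl member, 25.9 kcal/mol, is lower than that for the methyl member, 27.1 kcal/mol. On the size of the gap, the blind forecast of 0.3 kcal/mol for the gap between the two barriers in electronic energy above the complex of the two partners at ωB97M-V/def2-TZVP//B3LYP-D3(BJ)/def2-SVP in the gas phase came out 0.9 kcal/mol too small. In the calculation, the barrier in electronic energy above the complex of the two partners at ωB97M-V/def2-TZVP//B3LYP-D3(BJ)/def2-SVP in the gas phase of the ethyl member lies 1.2 kcal/mol below that of the methyl member.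

Now the transition states. The bond orders are of Wiberg's kind, in the IAO basis and the charges are IAO charges, at B3LYP-D3(BJ)/def2-SVP. Of the two forming bonds, N5-C8 stands at the changed atom and N2-C1 at the other end of the azide. N5-C8 at the transition state of the ethyl member, 2.23 Å, and N2-C1, 2.24 Å, are about the same, and N5-C8 at the transition state of the methyl member, 2.25 Å, and N2-C1, 2.23 Å, are about the same. Across the pair, the two members are about the same in the N5-C8 distance, the N2-C1 distance, the charge on N5, the charge on N2, the charge on C8 and the charge on C1, all at the transition state. N2-C1 and N5-C8 are about equally far along at the transition state of the ethyl member, and at the transition state of the methyl member, N2-C1 and N5-C8 are about equally far along. On the position along the path, the transition state is early in both members.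

Where the step ends, the reaction energy in electronic energy between the minima at the two ends of the path at ωB97M-V/def2-TZVP//B3LYP-D3(BJ)/def2-SVP in the gas phase for the methyl member, -73.4 kcal/mol, and that for the ethyl member, -73.8 kcal/mol, are about the same.

The ethyl member then shows a barrier of 22.2 kcal/mol in electronic energy above the complex of the two partners at B3LYP-D3(BJ)/def2-SVP in the gas phase for the ethyl member. The methyl member has a barrier of 24.1 kcal/mol in electronic energy above the complex of the two partners at B3LYP-D3(BJ)/def2-SVP in the gas phase for the methyl member.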